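One reactant, `CO[Si](OC)(OC)[C@@H:7]([O:1][CH:4]=[CH2:2])[CH:9]=[CH2:3]`, stands at the head of four rival paths, and all four share the same bond changes as drawn: `CO[Si](OC)(OC)[C@@H:7]([O:1][CH:4]=[CH2:2])[CH:9]=[CH2:3]>>CO[Si](OC)(OC)/[CH:7]=[CH:9]/[CH2:3][CH2:2][CH:4]=[O:1]`. That drawing ends in the E-alkene `CO[Si](/[CH:7]=[CH:9]/[CH2:3][CH2:2][CH:4]=[O:1])(OC)OC`, and the other outcome is the Z-alkene `CO[Si](/[CH:7]=[CH:9]\[CH2:3][CH2:2][CH:4]=[O:1])(OC)OC`. In the reactant, C7 carries the silicon atom with its three methoxy groups, the oxygen O1 and the vinyl carbon C9, whose double bond runs to C3. O1 is also joined to C4, whose double bond runs to C2. Read from C2 through C4, O1, C7 and C9 to C3, these atoms form a chain of six, and its two ends are the atoms that meet. C2-C3 forms and O1-C7 breaks, in the same step. C4-O1 and C7-C9 each rise to a double bond, and C2-C4 and C9-C3 each drop to a single bond. The product holds an aldehyde group at C4 and an alkene at C7-C9, with silicon on C7. In the E-alkene, silicon and C3 lie on opposite sides of C7-C9; in the Z-alkene, they lie on the same side.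

With the bonds alike, the paths differ by name. Each product can be reached through two shapes of the ring of six reacting atoms at the saddle point: chair, where these atoms lie roughly as in the chair form of cyclohexane, and boat, where they lie roughly as in its boat form. That makes four paths: chair E-alkene, boat E-alkene, chair Z-alkene and boat Z-alkene. How far have the two bonds come at each saddle point? How high is each barrier? Does the alkene geometry of the product show in the reaction energy? What sets the four saddle points apart?

Charges are IAO charges and bond orders are Wiberg bond orders in the IAO basis, at B3LYP-D3(BJ)/def2-SVP. Start with the E-alkene pair: on average the two forming and breaking bonds stand at 40% of their change in bond order at the transition state of the chair E-alkene path, and on average the two forming and breaking bonds stand at 42% of their change in bond order at the transition state of the boat E-alkene path. The Z-alkene pair comes next: on average the two forming and breaking bonds stand at 40% of their change in bond order at the transition state of the chair Z-alkene path, and on average the two forming and breaking bonds stand at 41% of their change in bond order at the transition state of the boat Z-alkene path.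

Now the heights of the saddle points. Unless something else is named, an energy here is an electronic energy at ωB97M-V/def2-TZVP on geometries from B3LYP-D3(BJ)/def2-SVP in the gas phase and a barrier is counted from the reactant at its lowest located minimum. For the four paths, in rising order of the barrier in electronic energy above the reactant at its lowest located minimum at ωB97M-V/def2-TZVP//B3LYP-D3(BJ)/def2-SVP in the gas phase: the chair E-alkene path, 29.7 kcal/mol, and the chair Z-alkene path, 30.3 kcal/mol, about the same; the boat Z-alkene path, 32.4 kcal/mol; the boat E-alkene path, 33.9 kcal/mol. Between the two chair paths, the barrier in electronic energy above the reactant at its lowest located minimum at ωB97M-V/def2-TZVP//B3LYP-D3(BJ)/def2-SVP in the gas phase of the chair E-alkene path and that of the chair Z-alkene path lie 0.6 kcal/mol apart, which counts as about the same. The chair E-alkene path and the chair Z-alkene path lie too close to name a winner. Each boat path can be set against the chair E-alkene path: the barrier in electronic energy above the reactant at its lowest located minimum at ωB97M-V/def2-TZVP//B3LYP-D3(BJ)/def2-SVP in the gas phase of the boat Z-alkene path lies 2.7 kcal/mol above that of the chair E-alkene path, and the barrier in electronic energy above the reactant at its lowest located minimum at ωB97M-V/def2-TZVP//B3LYP-D3(BJ)/def2-SVP in the gas phase of the boat E-alkene path lies 4.2 kcal/mol above that of the chair E-alkene path. The four paths span a range of 4.2 kcal/mol between the lowest and the highest value of the barrier in electronic energy above the reactant at its lowest located minimum at ωB97M-V/def2-TZVP//B3LYP-D3(BJ)/def2-SVP in the gas phase in the series.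

What of the products? In rising order of the reaction energy in electronic energy between the reactant and the product, each at its lowest located minimum at ωB97M-V/def2-TZVP//B3LYP-D3(BJ)/def2-SVP in the gas phase: the boat E-alkene path, -21.3 kcal/mol, and the chair E-alkene path, -21.3 kcal/mol, and the boat Z-alkene path, -21.0 kcal/mol, and the chair Z-alkene path, -21.0 kcal/mol, about the same.

How evenly do the two bonds share their change at the saddle point? In rising order of the synchronicity at the transition state: the boat Z-alkene path, 0.55, and the boat E-alkene path, 0.57, about the same; the chair E-alkene path, 0.63, and the chair Z-alkene path, 0.67, about the same. Which of the two has come further? O1-C7 is further along than C2-C3 at the transition state of the chair E-alkene path, and at the transition state of the boat E-alkene path, O1-C7 is further along than C2-C3. The Z-alkene pair shows the same: O1-C7 is further along than C2-C3 at the transition state of the chair Z-alkene path, and O1-C7 is further along than C2-C3 at the transition state of the boat Z-alkene path. Where does each saddle point stand on its path? The transition state of the chair E-alkene path is early, and the transition state of the boat E-alkene path is central. For the Z-alkene pair, the transition state of the chair Z-alkene path is early, and the transition state of the boat Z-alkene path is central.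

What charge does O1 carry at each saddle point? The E-alkene pair has -0.44 e on O1 at the transition state of the chair E-alkene path and -0.44 e on O1 at the transition state of the boat E-alkene path. The Z-alkene pair has -0.43 e on O1 at the transition state of the chair Z-alkene path and -0.45 e on O1 at the transition state of the boat Z-alkene path.

A second set of barriers stands beside those above. The chair shapes show a barrier on the chair E-alkene path of 23.1 kcal/mol in electronic energy above the reactant at its lowest located minimum at B3LYP-D3(BJ)/def2-SVP in the gas phase and a barrier on the chair Z-alkene path of 22.8 kcal/mol in electronic energy above the reactant at its lowest located minimum at B3LYP-D3(BJ)/def2-SVP in the gas phase. The boat shapes show a barrier on the boat E-alkene path of 26.5 kcal/mol in electronic energy above the reactant at its lowest located minimum at B3LYP-D3(BJ)/def2-SVP in the gas phase and a barrier on the boat Z-alkene path of 24.4 kcal/mol in electronic energy above the reactant at its lowest located minimum at B3LYP-D3(BJ)/def2-SVP in the gas phase.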